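`Fc1ccc([C@@H:1]([N:6]2[CH2:3][CH2:2][CH2:8][C@H:7]([CH2:4]2)[N:5](C)C)c2nnnn2Cc2ccccc2)cc1`

This molecule holds a piperidine ring, a fluorophenyl ring, a tetrazole ring and a phenyl ring. The piperidine nitrogen N6 is bonded to C1, one carbon that carries both the fluorophenyl ring and the tetrazole ring, and a methylene bridge joins that tetrazole to the phenyl ring. Elsewhere on the piperidine, C7 carries a dimethylamino group through N5. Here is the drawing: `Fc1ccc([C@@H:1]([N:6]2[CH2:3][CH2:2][CH2:8][C@H:7]([CH2:4]2)[N:5](C)C)c2nnnn2Cc2ccccc2)cc1`. Follow the ring C7-C4-N6-C3-C2-C8 with your finger, for that is the moving part. Which motion do you have before you? The motion is a piperidine ring leaving its chair. Where does it begin? The chair is the one in which N5 on C7 is equatorial and C1 on N6 is equatorial. And where do the numbers come from? A neural network potential named OrbMol v2 provided structures and energies.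

Working from the drawing alone, a forecaster took the cyclohexane-like path as the baseline for this saturated amine ring. The forecaster reasoned that the chair had to pass a half-chair-like crest, with several ring torsions nearing eclipse, before it relaxed into the flexible twist-boat. N6 had fewer hydrogens to eclipse and pyramidalised easily, and that seemed to soften the torsions around C4 and C3 a little. The dimethylamino group on C7 gained nothing from the motion, but it could sit roughly pseudo-equatorial in the twist-boat, leaving only a small penalty from gauche contact with C4 and C8 at the crest. The large benzylic group C1 on N6 was the main worry, yet it could rotate about the N6-C1 bond to dodge flagpole contacts while N6 adjusted its pyramid. Some dispersion contact between the aryl face and the ring hydrogens might be lost along the way. The forecaster therefore judged that the substituents lifted both energies only slightly above those of the parent ring.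

Now turn to the calculation. What did it find? A chair lies at the start and a twist-boat at the end. Barriers start from the starting form, as gas-phase electronic energy. Between them you cross a saddle point 9.9 kcal/mol above the start. The barrier is that of a single initial conformer. How far up does the walk end? The end lies 5.9 kcal/mol above the start. From the twist-boat you face a barrier of 4.0 kcal/mol for the way back. This is the first leg of a ring inversion; the way on to the other chair was not computed. What does N6 do along the way? In the chair the total of the bond angles around N6 is about 335°, at the top 333°, in the twist-boat about 340°. What does the whole ring do? In the chair the total pucker of the ring is 0.58 Å, at the top 0.59 Å, in the twist-boat 0.76 Å. The potential was trained to match ωB97M-V in def2-TZVPD. How did the forecast fare? On the barrier the forecaster gave 10.8 kcal/mol, which is 0.9 kcal/mol too high. The guess for the end minus the start, 5.8 kcal/mol, came out 0.1 kcal/mol too low.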